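Let us read the groups on the reacting atoms straight off the board: `Br[c:6]1[cH:1][cH:3]o[cH:5]1.O=C1C=C(Cl)C(=O)[CH:9]=[CH:2]1>>O=C1C=C(Cl)C(=O)[C@H:9]2[C@H:3]3O[C@H:5]([C:6](Br)=[CH:1]3)[C@@H:2]12`. In the five-membered ring, C3 and C5 are both bonded to the ring oxygen, and C6, next to C5, carries the bromine. In the six-membered ring, C9 and C2 each stand next to a carbonyl carbon, and the chlorine sits on the other ring double bond. Two new bonds form, C3-C9 and C5-C2, while C1-C6 rises to a double bond and C1-C3, C5-C6 and C9-C2 drop to single bonds. At the transition state the reacting atoms form a ring of six atoms, in the exo shape.

The step drawn here, read from left to right, is a Diels-Alder reaction.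

The forecaster reasoned that the furan ring would be a reluctant diene because it would give up its ring stabilisation. It thought the bromine on C6 would help little. The forecaster judged the quinone a strong dienophile because both carbonyl groups would conjugate with C9-C2, and the chlorine would remove further density from the ring. The forecaster judged the barrier by what a furan and an activated dienophile should need. It expected a downhill reaction, and the lost ring stabilisation should offset the gain of the two new bonds.

Now we need a convention. Energies are given in electronic energy at ωB97M-V/def2-TZVP//B3LYP-D3(BJ)/def2-SVP in the gas phase and a barrier is counted from the separated molecules, unless something else is named. For the climb to the saddle point we have a barrier of 14.2 kcal/mol at ωB97M-V/def2-TZVP//B3LYP-D3(BJ)/def2-SVP in the gas phase, in electronic energy, above the separated molecules. The blind forecast of 15.0 kcal/mol for the barrier in electronic energy above the separated molecules at ωB97M-V/def2-TZVP//B3LYP-D3(BJ)/def2-SVP in the gas phase turned out 0.8 kcal/mol too high, which counts as a hit.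

We go up the ladder of energies. The next rung is a barrier of 15.3 kcal/mol at ωB97M-V/def2-TZVP//B3LYP-D3(BJ)/def2-SVP in the gas phase, in electronic energy with zero-point energy, above the separated molecules. Then comes a barrier of 14.9 kcal/mol at ωB97M-V/def2-TZVP//B3LYP-D3(BJ)/def2-SVP in the gas phase, in enthalpy, above the separated molecules. The free energy of activation is the free-energy difference between the saddle point and the starting molecules, the quantity that enters a rate. On that footing we write a barrier of 28.6 kcal/mol at ωB97M-V/def2-TZVP//B3LYP-D3(BJ)/def2-SVP in the gas phase, in free energy (harmonic, 1 atm), above the separated molecules. The treatment of the low modes brings a barrier of 29.6 kcal/mol at ωB97M-V/def2-TZVP//B3LYP-D3(BJ)/def2-SVP in the gas phase, in free energy (low modes after Grimme, 1 atm), above the separated molecules. The standard state is our final change, and we note a barrier of 26.7 kcal/mol at ωB97M-V/def2-TZVP//B3LYP-D3(BJ)/def2-SVP in the gas phase, in free energy (harmonic, 1 M), above the separated molecules. Beside it we write a barrier of 27.7 kcal/mol at ωB97M-V/def2-TZVP//B3LYP-D3(BJ)/def2-SVP in the gas phase, in free energy (low modes after Grimme, 1 M), above the separated molecules.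

We turn to the level of theory, where the barrier in electronic energy above the separated molecules in the gas phase, always with the saddle point and the minima on both sides as optimised at B3LYP-D3(BJ)/def2-SVP, comes to 11.2 kcal/mol at B3LYP-D3(BJ)/def2-SVP, 10.6 kcal/mol at B3LYP-D3(BJ)/6-31G(d), 15.0 kcal/mol at M06-2X/def2-TZVP and 14.2 kcal/mol at ωB97M-V/def2-TZVP. Two shifts go on the board. First, from B3LYP-D3(BJ)/def2-SVP to B3LYP-D3(BJ)/6-31G(d)//B3LYP-D3(BJ)/def2-SVP the barrier, counted from the separated molecules, moves by 0.6 kcal/mol: the two values count as about the same; both barriers are in electronic energy in the gas phase. Then, from B3LYP-D3(BJ)/def2-SVP to M06-2X/def2-TZVP//B3LYP-D3(BJ)/def2-SVP the barrier, counted from the separated molecules, rises by 3.8 kcal/mol; both barriers are in electronic energy in the gas phase.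

Now we ask where the step leads. The calculation finds a reaction energy of -6.3 kcal/mol at ωB97M-V/def2-TZVP//B3LYP-D3(BJ)/def2-SVP in the gas phase, in electronic energy, between the minima at the two ends of the path. We also note a reaction energy of 1.3 kcal/mol at B3LYP-D3(BJ)/def2-SVP in the gas phase, in electronic energy, between the minima at the two ends of the path. We write down a reaction energy of -14.3 kcal/mol at ωB97M-V/def2-TZVP//B3LYP-D3(BJ)/def2-SVP in the gas phase, in electronic energy, between the separate, relaxed molecules of the two sides. Concerning the reaction energy, the blind forecast of -10.0 kcal/mol for the reaction energy in electronic energy between the separate, relaxed molecules of the two sides at ωB97M-V/def2-TZVP//B3LYP-D3(BJ)/def2-SVP in the gas phase turned out 4.3 kcal/mol too high.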